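How high is the barrier of this step, and what does its transition state look like? The forecaster could see the structures, the bonds that change, the level and the medium, and it could see no number of the calculation. The reaction as drawn is `O=C1CC[N+:3](=[CH2:9])[N-:5]1.CCOC[C:2]#[CH:6]>>CCOC[C:2]1=[CH:6][CH2:9][N:3]2CCC(=O)[N:5]21`. The step drawn here, read from left to right, is a 1,3-dipolar cycloaddition of an azomethine imine to an alkyne. Partner A is `[CH2:9]=[N+:3]1CCC(=O)[N-:5]1`, which bears N3, N5 and C9, and partner B is `[CH:6]#[C:2]COCC`, which bears C2 and C6.

Partner A is built on a five-membered ring that holds a carbonyl group. In it, N5 carries the formal negative charge and is bonded to the carbonyl carbon. N3, its ring neighbour, carries the formal positive charge and is double-bonded to the exocyclic methylene carbon C9. Partner B is a terminal alkyne: C6 bears a hydrogen, and C2 bears the ethoxymethyl group. Two bonds form in the drawing, C9-C6 and N5-C2. C9-N3 drops to a single bond, and C6-C2, drawn triple on the left, is drawn double on the right. The product thus gains a second five-membered ring, fused to the first.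

The forecaster reasoned that C9 would be the electrophilic end of the dipole and N5 the nucleophilic end. It thought conjugation with the carbonyl group would damp N5. The forecaster judged the alkyne to be essentially unactivated, since the ether methylene on C2 should be only a weak donor. From these points the forecaster inferred a figure for the barrier above the prereactive complex. The forecaster expected C9-C6 to be the shorter and more advanced bond at the transition state, since C9 should be the most electrophilic atom of the dipole and C6 should be open. N5-C2 should stay longer, and both should remain beyond their final lengths. The forecaster pictured the alkyne as only slightly bent and the dipole as little distorted at that point. It concluded that the transition state would be central.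

Between the frontier orbitals of the two partners, the gap from the HOMO of partner A to the LUMO of partner B at B3LYP-D3(BJ)/def2-SVP, 6.8 eV, is larger than the gap from the HOMO of partner B to the LUMO of partner A at B3LYP-D3(BJ)/def2-SVP, 5.6 eV. Now the climb. Unless something else is named, barriers are counted from the complex of the two partners and given in electronic energy, in the gas phase, at ωB97M-V/def2-TZVP//B3LYP-D3(BJ)/def2-SVP. Level after level on the same structures (the saddle point and the minima on both sides, from B3LYP-D3(BJ)/def2-SVP), the barrier in electronic energy above the complex of the two partners in the gas phase reads 11.9 kcal/mol at B3LYP-D3(BJ)/def2-SVP, 16.8 kcal/mol at M06-2X/def2-TZVP, 12.2 kcal/mol at PBE0-D3(BJ)/def2-TZVP, 16.7 kcal/mol at ωB97X-D/def2-TZVP and 15.7 kcal/mol at ωB97M-V/def2-TZVP. The blind forecast of 19.0 kcal/mol for the barrier in electronic energy above the complex of the two partners at ωB97M-V/def2-TZVP//B3LYP-D3(BJ)/def2-SVP in the gas phase came out 3.3 kcal/mol too high. The step as a whole comes to a -52.4 kcal/mol reaction energy at ωB97M-V/def2-TZVP//B3LYP-D3(BJ)/def2-SVP in the gas phase, in electronic energy, between the minima at the two ends of the path.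

Next, the geometry of the two new bonds. The path ends with C9-C6 at 1.51 Å at the product end of the path, and its optimised saddle structure has C9-C6 at 2.14 Å at the transition state. The forecast of 2.20 Å for C9-C6 came out 0.06 Å too long, which counts as a hit. At the other end of the alkyne, the product carries N5-C2 at 1.40 Å at the product end of the path, and the saddle structure carries N5-C2 at 2.42 Å at the transition state. The forecast of 2.45 Å for N5-C2 came out 0.03 Å too long, which counts as a hit.

How far have the bonds come at that point? By bond order is meant the Wiberg bond order in the IAO basis, by charge the IAO charge, at B3LYP-D3(BJ)/def2-SVP. The two forming bonds show C9-C6 with a bond order of 0.36 at the transition state and N5-C2 with a bond order of 0.20. The two bonds that give up order carry C9-N3 with a bond order of 1.39 and C6-C2 with a bond order of 2.51. C9-C6 has made 35% of its change in bond order, and N5-C2 has made 19% of its change in bond order. The structure as a whole has a synchronicity of 0.70 at the transition state. The two forming bonds have made 27% of their change in bond order on average at the transition state. The blind forecast that the transition state would be central does not hold: the saddle point is early.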